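In `N#Cc1cccc([C:6]#[N+:5][O-:4])c1` the atoms C6, N5 and O4 form a linear chain that stands on a benzene ring, and the same ring also bears a cyano group. N5 carries a formal positive charge and O4 a formal negative one. In `CO[C:1]#[C:2]C` a triple bond joins C1, which bears a methoxy group, to C2, which bears a methyl group. The chain can add across the triple bond in two orientations. On the methoxy-bearing carbon at oxygen path, `N#Cc1cccc([C:6]#[N+:5][O-:4])c1.CO[C:1]#[C:2]C>>CO[c:1]1[o:4][n:5][c:6](-c2cccc(C#N)c2)[c:2]1C`, C6-C2 and O4-C1 form, and the product is `COc1onc(-c2cccc(C#N)c2)c1C`. On the methoxy-bearing carbon at carbon path, `N#Cc1cccc([C:6]#[N+:5][O-:4])c1.CO[C:1]#[C:2]C>>CO[c:1]1[c:6](-c2cccc(C#N)c2)[n:5][o:4][c:2]1C`, C6-C1 and O4-C2 form, and the product is `CO[c:1]1[c:6](-c2cccc(C#N)c2)[n:5][o:4][c:2]1C`. Both products keep the aryl group on C6 and the link between N5 and O4. They differ in the neighbours of the two substituted carbons: in the first product the methoxy-bearing C1 is bonded to O4, and in the second it is bonded to C6.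

From the structures one would expect the methoxy group to donate lone-pair density into the triple bond, and that donation should place negative charge on C2 and leave C1 positive. The forecaster reasoned that C6 would be the electrophilic end of the dipole and that O4 would be its nucleophilic end. The cyano-bearing ring should make the dipole a better acceptor. The forecaster expected that C6 would pair with C2 and O4 with C1, because each new bond would then follow the charge distribution. The forecaster argued that the opposite pairing would work against the polarization of both partners. The forecaster judged that electronics would decide. The forecaster expected that the methoxy-bearing carbon at oxygen path would have the lower barrier.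

Energies are given in electronic energy at ωB97M-V/def2-TZVP//B3LYP-D3(BJ)/def2-SVP in the gas phase and a barrier is counted from the separated molecules, unless something else is named. The blind forecast that the methoxy-bearing carbon at oxygen path would have the lower barrier does not hold: the barrier in electronic energy above the separated molecules at ωB97M-V/def2-TZVP//B3LYP-D3(BJ)/def2-SVP in the gas phase on the methoxy-bearing carbon at carbon path, 15.0 kcal/mol, and that on the methoxy-bearing carbon at oxygen path, 15.2 kcal/mol, are about the same. Read as a gap between the two saddle points, the barrier in electronic energy above the separated molecules at ωB97M-V/def2-TZVP//B3LYP-D3(BJ)/def2-SVP in the gas phase of the methoxy-bearing carbon at oxygen path and that of the methoxy-bearing carbon at carbon path lie 0.2 kcal/mol apart, which counts as about the same. On this gap, the methoxy-bearing carbon at carbon path and the methoxy-bearing carbon at oxygen path lie too close to name a winner.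

The next question concerns the two transition states, where the reacting atoms form a ring of five atoms on each path. By bond order is meant the Wiberg bond order in the IAO basis, at B3LYP-D3(BJ)/def2-SVP. Beside the forming bonds, the computed orders of N5-O4, C6-N5 and C1-C2 go down from one end of each path to the other. For the pair that closes the first ring, C6-C2 has covered 22% of the way to its product bond order at the transition state of the methoxy-bearing carbon at oxygen path, and O4-C1 has covered 12% of the way to its product bond order. Taking that pair as a whole, the two forming bonds have made 17% of their change in bond order on average. The other orientation has its own pair: C6-C1 has covered 21% of the way to its product bond order at the transition state of the methoxy-bearing carbon at carbon path, and O4-C2 has covered 16% of the way to its product bond order. For this second pair as a whole, the two forming bonds have made 19% of their change in bond order on average. Set side by side, the mean share of their change in bond order that the two forming bonds have made at the transition state of the methoxy-bearing carbon at carbon path, 19%, and that at the transition state of the methoxy-bearing carbon at oxygen path, 17%, are about the same. On the place of the saddle point along the reaction, the transition state is early in both paths. A further measure compares the two saddle points: the synchronicity at the transition state of the methoxy-bearing carbon at carbon path, 0.86, is larger than that at the transition state of the methoxy-bearing carbon at oxygen path, 0.71.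

The two sides of each reaction come next: the reaction energy in electronic energy between the separate, relaxed molecules of the two sides at ωB97M-V/def2-TZVP//B3LYP-D3(BJ)/def2-SVP in the gas phase on the methoxy-bearing carbon at oxygen path, -94.9 kcal/mol, is lower than that on the methoxy-bearing carbon at carbon path, -90.8 kcal/mol. A final comparison concerns the level used for the geometries: the barrier in electronic energy above the separated molecules at B3LYP-D3(BJ)/def2-SVP in the gas phase on the methoxy-bearing carbon at carbon path, 10.3 kcal/mol, and that on the methoxy-bearing carbon at oxygen path, 10.4 kcal/mol, are about the same.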